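`N#C[C:1]1=[C:7](Oc2ccccc2)[C@@H:6]2O[C@H:2]1[CH:8]=[CH:5]2>>N#C[c:1]1[c:7](Oc2ccccc2)[cH:6]o[cH:2]1.[CH:5]#[CH:8]`

`N#C[C:1]1=[C:7](c2ccccc2F)[C@H:6]2O[C@@H:2]1[CH:8]=[CH:5]2>>N#C[c:1]1[c:7](-c2ccccc2F)[cH:6]o[cH:2]1.[CH:5]#[CH:8]`

Taken from left to right as drawn, the one reaction is a retro-Diels-Alder loss of an alkyne from a 7-oxanorbornadiene to a furan and so is the other.

The phenoxy member and the 2-fluorophenyl member share the same bicyclic skeleton and a cyano group on C1. The left-hand side of each reaction holds a single molecule, in which three bridges join C2 and C6: the oxygen atom, the two-carbon bridge through C1 and C7, and the two-carbon bridge through C8 and C5, with C7-C1 and C8-C5 drawn double. The right-hand side of each reaction holds two molecules: a furan, whose ring contains C1, C7, C6, C2 and the oxygen atom, and ethyne, made up of C5 and C8. In both reactions, two bonds break: C6-C5 and C2-C8. Each bond of the right-hand side joins atoms already bonded on the left-hand side. C8-C5 is triple on the right-hand side. With the furan drawn in alternating bonds, C6-C7 and C1-C2 each rise to a double bond, and C7-C1 drops to a single bond. The one group that is changed stands on C7. In the phenoxy member, an oxygen atom links C7 to a phenyl ring; in the 2-fluorophenyl member, a ring carbon is bonded directly to C7, and fluorine sits on the neighbouring ring carbon. On both sides of each reaction, this group sits on C7, an atom whose bonds change, and next to C6, an end of the breaking bond C6-C5.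

The structures of reactants and products were optimised once, at B3LYP-D3(BJ)/def2-SVP, and their harmonic frequencies come from that level too; the four reaction energies are computed at B3LYP-D3(BJ)/def2-SVP for the gas phase; both reaction energies are defined alike: the difference between the separate, relaxed molecules of the two sides, with the left-hand side subtracted; lower means further towards the negative; at 1.0 kcal/mol or less apart, two reaction energies are too close to call; free energy is meant at 298.15 K, with each molecule as an ideal gas at 1 atm; both reactions split one molecule into two; the entropy gained with the new free motion enters only the free energy, with a minus sign.

In electronic energy, 22.6 kcal/mol is computed as the reaction energy of the phenoxy member, 19.4 kcal/mol as that of the 2-fluorophenyl member: a difference of 3.2 kcal/mol, and the 2-fluorophenyl member lies lower.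

The reaction energies in free energy are 7.3 kcal/mol (the phenoxy member) and 4.1 kcal/mol (the 2-fluorophenyl member): a difference of 3.2 kcal/mol, and the 2-fluorophenyl member lies lower.

The 2-fluorophenyl member's reaction energy less the phenoxy member's equals the energy of an exchange on paper, in which the 2-fluorophenyl member's reaction runs forwards and the phenoxy member's backwards.

On going from electronic energy to free energy the reaction energy of the phenoxy member shifts by -15.3 kcal/mol, the one of the 2-fluorophenyl member by -15.3 kcal/mol: the difference stays at -3.2 kcal/mol, the same to the tenth.

In this class, where 202 pairs of 157 reactions are counted, 0.3 kcal/mol is the median size of a difference's change, 15.3 kcal/mol that of a reaction energy's shift; in eight pairs out of ten the change is 1.3 kcal/mol or less; ranking is possible in electronic energy for 108 pairs: in free energy the ranking comes out the same in 94, opposite in none, too close to call in 14; this pair was itself counted.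

Looking ahead to the next pair of this class, take the difference in free energy to be its value in electronic energy: within 1.3 kcal/mol of that value eight times out of ten; the lower member stays the lower in 94 of 108 pairs that can be ranked; for a single reaction energy the median shift is 15.3 kcal/mol, two times the difference's 0.3 kcal/mol or more; the counts compare one setting with the other and give no verdict on the harmonic treatment.

In this pair the difference is the same to the tenth at both settings, within the rule's 1.3 kcal/mol; the ranking is the same both times: the 2-fluorophenyl member lies lower in electronic energy and in free energy.

How often such an estimate holds was counted on some computed cases of the class; for further cases it may hold less often.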